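A: Start from the reactant as drawn, `C[C:3](C)=[N:8][CH2:5][N:4](C)C`. C3 carries two methyl groups and is doubly bonded to N8. N8 is joined to the methylene carbon C5, and C5 holds N4, the nitrogen of a dimethylamino group.

B: And the product?

A: `C[C:3](C)([N:8]=[CH2:5])[N:4](C)C`. The dimethylamino group now stands on C3, beside the two methyl groups, and C5 has become a terminal methylene end doubly bonded to N8.

B: Then the bookkeeping is short. N4-C3 forms and C5-N4 breaks. C3-N8 drops to a single bond, and C5-N8 rises to a double bond.

A: Yes, the amino group passes from one carbon neighbour of N8 to the other. At the saddle point the reacting atoms C3, N8, C5 and N4 form a ring of four atoms.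

B: How high is the barrier for such a shift, and how does the number depend on the level chosen?

A: The convention comes before any energy: the level is B3LYP-D3(BJ)/def2-SVP in the gas phase and the energies are given in electronic energy, unless something else is named; a barrier is counted from the minimum at the reactant end of the path. Saddle point and both minima were optimised there, and every other level is a single point on those structures.

B: Give me the geometry's own level.

A: The calculation finds a 58.7 kcal/mol barrier in electronic energy above the minimum at the reactant end of the path at B3LYP-D3(BJ)/def2-SVP in the gas phase. The product side lies at a reaction energy in electronic energy between the minima at the two ends of the path at B3LYP-D3(BJ)/def2-SVP in the gas phase that comes to 6.2 kcal/mol.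

B: What does the dispersion term do to the barrier?

A: Leaving it out yields a 61.6 kcal/mol barrier in electronic energy above the minimum at the reactant end of the path at B3LYP/def2-SVP//B3LYP-D3(BJ)/def2-SVP in the gas phase. Put as a difference, at B3LYP-D3(BJ)/def2-SVP, in electronic energy, the D3(BJ) dispersion term lowers the barrier, counted from the minimum at the reactant end of the path, by 2.8 kcal/mol.

B: Now the levels with the other basis set. Which barrier comes from the next one?

A: The single points there return a 56.3 kcal/mol barrier in electronic energy above the minimum at the reactant end of the path at M06-2X/def2-TZVP//B3LYP-D3(BJ)/def2-SVP in the gas phase. As a shift, going from B3LYP-D3(BJ)/def2-SVP to M06-2X/def2-TZVP//B3LYP-D3(BJ)/def2-SVP, in electronic energy in the gas phase, lowers the barrier, counted from the minimum at the reactant end of the path, by 2.4 kcal/mol. The same single points come with a reaction energy in electronic energy between the minima at the two ends of the path at M06-2X/def2-TZVP//B3LYP-D3(BJ)/def2-SVP in the gas phase that comes to 4.8 kcal/mol.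

B: And the remaining level?

A: There the step has a 55.8 kcal/mol barrier in electronic energy above the minimum at the reactant end of the path at ωB97M-V/def2-TZVP//B3LYP-D3(BJ)/def2-SVP in the gas phase. Its product side comes with a reaction energy in electronic energy between the minima at the two ends of the path at ωB97M-V/def2-TZVP//B3LYP-D3(BJ)/def2-SVP in the gas phase that comes to 5.1 kcal/mol. Against the geometry's own level, going from B3LYP-D3(BJ)/def2-SVP to ωB97M-V/def2-TZVP//B3LYP-D3(BJ)/def2-SVP, in electronic energy in the gas phase, lowers the barrier, counted from the minimum at the reactant end of the path, by 2.9 kcal/mol.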